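What happens when `[N-:6]=[N+:3]=[N:7]c1cccc(F)c1` meets `[CH2:8]=[CH:5][N+](=O)[O-]`, and how high is the barrier?

Let us begin at the reactant end, with the two molecules as they are drawn. In the azide, N7 carries the benzene ring, N3 is the central nitrogen and N6 is the terminal one. The drawing puts a formal plus charge on N3 and a formal minus charge on N6. The ring carries its fluorine meta to N7. In the alkene, C5 carries the nitro group and one hydrogen, while C8 is the methylene end with two hydrogens. With every reacting atom labelled, the step reads `Fc1cccc([N:7]=[N+:3]=[N-:6])c1.O=[N+]([O-])[CH:5]=[CH2:8]>>O=[N+]([O-])[C@H:5]1[N:6]=[N:3][N:7](c2cccc(F)c2)[CH2:8]1`.

The step drawn here, read from left to right, is a 1,3-dipolar cycloaddition of an azide to an alkene.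

Now read across the arrow. Two bonds form, N7-C8 and N6-C5, so the nitrogen that bears the benzene ring ends up joined to the methylene carbon, and the terminal nitrogen ends up joined to the carbon with the nitro group. C8-C5 drops to a single bond, and so does N3-N7. The product holds a five-membered ring of three nitrogens and two carbons. Going round that ring as drawn, the atoms run C5, N6, N3, N7, C8 and back to C5. The fluorine and the nitro group stay on the atoms that carried them in the drawing of the two molecules.

The rest of my answer walks along the path toward that ring, and it needs two conventions: here the level is B3LYP-D3(BJ)/def2-SVP in the gas phase, energies are told in electronic energy and a barrier is measured from the complex of the two partners, save where something else is named, and by bond order is meant the Wiberg bond order in the IAO basis.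

Begin with the contacts N7-C8 and N6-C5: at 2% of the stretch of the path in which the bonds change, the electronic energy at B3LYP-D3(BJ)/def2-SVP in the gas phase is 7.5 kcal/mol above the complex of the two partners, with N7-C8 at 2.47 Å (bond order 0.08), N6-C5 at 2.71 Å (0.04).

The path runs in one stage.

Where does the transition state lie?

47% of the stretch of the path in which the bonds change lies before the transition state.

How high is it?

The climb comes out as a 17.3 kcal/mol barrier at B3LYP-D3(BJ)/def2-SVP in the gas phase, in electronic energy, above the complex of the two partners. Right beside it stands a 20.6 kcal/mol barrier at ωB97M-V/def2-TZVP//B3LYP-D3(BJ)/def2-SVP in the gas phase, in electronic energy, above the complex of the two partners.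

How far have the two forming bonds come at that saddle point?

At the transition state the two forming bonds stand, on average, at 36% of their change in bond order; under 40% counts as early and over 60% as late, so it is early; the per cent of the stretch measures something else, the place on the way.

Now go back to N7-C8 and N6-C5: at 96% of the stretch of the path in which the bonds change, the electronic energy at B3LYP-D3(BJ)/def2-SVP in the gas phase is 11.6 kcal/mol below the complex of the two partners, with N7-C8 at 1.54 Å (bond order 0.91), N6-C5 at 1.63 Å (0.89).

At 96% of that stretch the path is not yet at its end: the energy there lies 8.8 kcal/mol above the minimum at the product end of the path. Over the whole path the calculation arrives at a -20.4 kcal/mol reaction energy at B3LYP-D3(BJ)/def2-SVP in the gas phase, in electronic energy, between the minima at the two ends of the path.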